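What happens to the bonds when this nitrone meets this nitrile, and how far does the barrier of the step move between two kinds of calculation?

Look first at the groups on the reacting atoms, in the reaction as drawn: `C1CC1[N+:5](=[CH2:1])[O-:6].CN(C)[C:7]#[N:8]>>CN(C)[C:7]1=[N:8][CH2:1][N:5](C2CC2)[O:6]1`. The step drawn here, read from left to right, is a 1,3-dipolar cycloaddition of a nitrone to a nitrile.

On the nitrone, C1 is a methylene end: it bears two hydrogens and is joined by a double bond to N5. N5 carries the formal positive charge, and two further groups sit on it: O6, which carries the formal negative charge, and a cyclopropyl group, a three-membered carbon ring attached through one of its carbons. That ring stands next to the reacting atoms and takes no part in the bond changes as drawn.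

On the nitrile, C7 and N8 are joined by a triple bond. C7 bears a dimethylamino group, whose nitrogen holds two methyl groups, and N8 is the terminal atom, bonded to C7 alone.

Now the changes. The methylene end C1 meets the terminal nitrogen N8, and C1-N8 is a new bond. The oxygen O6 meets the nitrile carbon C7, and O6-C7 is a new bond. C1-N5 drops to a single bond, and N8-C7 drops to a double bond. At the saddle point the reacting atoms form a ring of five atoms: C1, N5, O6, C7 and N8.

The product holds a new five-membered ring, closed by the two new bonds, with a double bond between C7 and N8. In it N5 carries no formal charge and keeps the cyclopropyl group, C7 keeps the dimethylamino group, and C1, still a methylene, links N5 and N8.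

Counted from the separated molecules: electronic energies, gas phase, geometries from B3LYP-D3(BJ)/def2-SVP throughout. This step's barrier is 14.5 kcal/mol at M06-2X/def2-TZVP and 13.0 kcal/mol at ωB97M-V/def2-TZVP: it moves by -1.5 kcal/mol. Among the 36 steps of its class computed alike the median move is -1.3 kcal/mol; between -1.6 kcal/mol and -0.9 kcal/mol lie eight of ten: this step lies inside that span. A next step of this class computed alike: its barrier at M06-2X/def2-TZVP plus the class's median, give or take 0.4 kcal/mol, is what to expect at ωB97M-V/def2-TZVP: it held in eight of ten or more of these steps. For this step too the sum came within the allowance: 13.2 kcal/mol, 0.2 kcal/mol from its barrier at ωB97M-V/def2-TZVP; taken as it is, the barrier at M06-2X/def2-TZVP misses that at ωB97M-V/def2-TZVP by 1.5 kcal/mol; this step is itself among the 36 steps counted.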